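In `C[C:4]([CH3:5])=[C:3](C)[C:9](c1ccccc1)=[O:1]>>C[C:4](=[CH2:5])/[C:3](C)=[C:9](/c1ccccc1)[OH:1]`, H5-O1 has to be made and H5-C5 has to be broken. The step drawn here, read from left to right, is a [1,5] sigmatropic shift of hydrogen from a methyl group, cis to the carbonyl group, to the oxygen of an enone or enal, giving a dienol. The reactant `C[C:4]([CH3:5])=[C:3](C)[C:9](=[O:1])c1ccccc1` is a phenyl ketone. C9 carries the phenyl ring, the carbonyl oxygen O1 and C3. C3 is double-bonded to C4 and bears a methyl group of its own. C4 carries two methyl groups, and C5 is the carbon of one of them. C5 bears three hydrogens, H5 among them, while O1 bears none. The atoms C5, C4, C3, C9 and O1 make up the open chain along which the bonds change, with H5 on one end of it. The product `[CH2:5]=[C:4](C)/[C:3](C)=[C:9](\[OH:1])c1ccccc1` has a hydroxyl group on C9, made up of O1 and H5, and a methylene end at C5, which now bears two hydrogens. In it, C5-C4 rises to a double bond and C3-C9 rises to a double bond, while C4-C3 drops to a single bond and C9-O1 drops to a single bond. Counted from the reactant at its lowest located minimum: electronic energies, gas phase, geometries from B3LYP-D3(BJ)/def2-SVP throughout. This step's barrier reads 31.9 kcal/mol at M06-2X/def2-TZVP and 32.2 kcal/mol at ωB97M-V/def2-TZVP, a move by +0.3 kcal/mol. In its class 225 steps are computed alike, median move +0.5 kcal/mol; eight of ten of those steps lie between +0.2 kcal/mol and +0.8 kcal/mol: this step lies inside that span. On a next step computed alike the M06-2X/def2-TZVP barrier and the class's median together estimate the barrier that ωB97M-V/def2-TZVP would give, allowance 0.3 kcal/mol: no fewer than eight of ten counted steps lay within the allowance. Taken as it is, this step's barrier at M06-2X/def2-TZVP misses the one at ωB97M-V/def2-TZVP by 0.3 kcal/mol; once the median is added the distance is 0.2 kcal/mol (the sum: 32.4 kcal/mol): within the allowance. This step belongs to the 225 steps counted.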